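How far along its path does the saddle point of this step lie, how does that position go with the reaction energy, and does this step go with its class?

At the reactant end of the path, before any bond has started to change, the molecule is the open-chain diazo compound `COc1cccc([C:3]([CH:9]=[CH2:8])=[N+:5]=[N-:2])c1`. The reaction as drawn runs `COc1cccc([C:3]([CH:9]=[CH2:8])=[N+:5]=[N-:2])c1>>COc1cccc([C:3]2=[CH:9][CH2:8][N:2]=[N:5]2)c1`. As drawn, from left to right, this step is a 1,5-electrocyclisation of a vinyldiazo compound to a 3H-pyrazole.

Read the reactant from its centre. C3 carries three groups: the diazo unit through N5, the vinyl group through C9, and the aryl group directly. C3 itself has no hydrogen. The diazo unit runs C3, N5, N2, with a formal positive charge on N5 and a formal negative charge on N2; N2 is the terminal nitrogen, bonded to N5 alone. The vinyl group runs C3, C9, C8: C9 carries one hydrogen, and C8 is a methylene end with two hydrogens. So C3 stands between two unsaturated arms, one ending at N2 and the other ending at C8. The aryl group is a benzene ring with a methoxy group meta to its attachment at C3. N5 and N2 carry no substituent, and C9 and C8 carry hydrogen alone beyond the chain.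

In the reactant, C9-C3 is a single bond and C8-C9 a double bond, while C8 and N2 are linked through C9, C3 and N5. The two arm ends, N2 and C8, are the atoms that meet. C8-N2 forms, and it is the one new bond of the step. C9-C3 rises to a double bond. C8-C9 drops to a single bond, and so does C3-N5. Every link of the chain stays in place, and no hydrogen moves. C8 keeps both of its hydrogens and is the saturated carbon of the product ring. C9 keeps its one hydrogen. The aryl group stays on C3, which is joined to N5 and doubly bonded to C9 in the product. The product is drawn with a five-membered ring that holds two adjacent nitrogens, and with no formal charge on any atom.

Counted from the minimum at the reactant end of the path, the energies are electronic, at B3LYP-D3(BJ)/def2-SVP in the gas phase; how far a bond has come is measured by the share made of its change in Wiberg bond order from end to end of the path. 23.9 kcal/mol is the barrier, -8.3 kcal/mol the reaction energy. The saddle point has C8-N2 at 2.20 Å (bond order 0.44). At the saddle point the forming bond has come 39% of its way; its class, 58 steps computed alike, has a median of 41%, with eight of ten from 38% to 43%: this step lies at the lower edge of that span, within a point of its end. Halved at the median of their reaction energies, -2.4 kcal/mol, these steps show a median of 40% at the saddle points of the half with the lower reaction energies and of 42% in the other half: in this class the bonds have come less far at the saddle points of the steps with the lower reaction energies; this step is of the half with the lower reaction energies. Three classes computed alike, in the order of their median reaction energies, each with that median and with the median of how far the bonds have come at its saddle points: 1,461 steps of the kind a 1,3-dipolar cycloaddition of a nitrile oxide to an alkene: -34.6 kcal/mol, 26%; 43 steps of the kind a retro-Diels-Alder loss of an alkene from a bicyclooctadiene to an arene: -10.3 kcal/mol, 50%; this step's own class, 58 steps: -2.4 kcal/mol, 41%. A next step of this step's class has 3 points to allow for around the class's median: eight of ten or more of its steps keep within that; less far the lower that next step's reaction energy. At the more reliable ωB97M-V/def2-TZVP the median reaction energy for this step's class would be about -9 kcal/mol in place of -2.4 kcal/mol. At ωB97M-V/def2-TZVP the median reaction energy for the 1,3-dipolar cycloaddition of a nitrile oxide to an alkene would be about -45 kcal/mol in place of -34.6 kcal/mol.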